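The forecaster pictured a small ring the moment it saw the structures. I follow that thought. I start from `C[C:7](N)([OH:8])[CH2:5][CH:2]=O`. C7 carries a methyl group, an amino group and the hydroxyl oxygen O8. C5 is the methylene next to it. C2 is the aldehyde carbon. The products are `C[C:7](N)=[CH2:5]` and `O=[CH:2][OH:8]`. I read off what must happen. C2-O8 forms. C7-O8 breaks. C5-C2 breaks. The four atoms C7, C5, C2 and O8 close a ring of four at the transition state.

Now the forecaster's reasoning, step by step. The forecaster reasoned that a transfer through four centres would be costly, because the orbital alignment in so small a ring should be poor. It expected the amino group on C7 to help as the oxygen pulls away. The forecaster thought that this end would take on iminium-like character, and that the oxygen could leave with negative charge. That charge, it reasoned, would then be delivered to the aldehyde carbon. The forecaster held that the two changes at the oxygen should reinforce each other. On that reasoning it expected the cost to come down from that of an unassisted shift. For the geometry, the forecaster pictured C7-O8 as substantially broken at the saddle point. It expected C5-C2 to be stretched yet still bonding, since its cleavage should be the closing event. It guessed that the C7-O8 distance would be slightly the longer of the two. The forecaster concluded that the saddle point would lie midway, neither reactant-like nor product-like.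

I turn to the calculation. Geometry comes before energy. The starting minimum has a C5-C2 distance of 1.51 Å at the reactant end of the path and a C7-O8 distance of 1.43 Å. At the saddle point the calculation gives 1.69 Å for C2-O8 and 1.62 Å for C5-C2 and 2.09 Å for C7-O8 at the transition state. I want to know how far each bond has gone. A convention is needed here: charges are IAO charges and bond orders are Wiberg bond orders in the IAO basis, at B3LYP-D3(BJ)/def2-SVP. By that measure, C7-O8 stands at 75% of its change in bond order at the transition state. Next, C2-O8 stands at 47% of its change in bond order. Then, C5-C2 stands at 19% of its change in bond order. I set the two breaking bonds side by side: the bond order of C7-O8 at the transition state, 0.23, is smaller than that of C5-C2, 0.80. As an average, the three forming and breaking bonds have made 47% of their change in bond order on average at the transition state. The calculation also gives a synchronicity of 0.70 at the transition state. On the course of the path, the path has a single stage. What about the oxygen's charge? The calculation gives -0.56 e on O8 at the reactant end of the path and then -0.65 e on O8 at the transition state.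

Now the energy. One more convention: the level is M06-2X/def2-TZVP//B3LYP-D3(BJ)/def2-SVP in the gas phase and the energies are given in electronic energy, unless something else is named; a barrier is counted from the minimum at the reactant end of the path. The calculation gives a 46.2 kcal/mol barrier in electronic energy above the minimum at the reactant end of the path at M06-2X/def2-TZVP//B3LYP-D3(BJ)/def2-SVP in the gas phase. For the whole step it gives a reaction energy of -7.0 kcal/mol in electronic energy between the minima at the two ends of the path at M06-2X/def2-TZVP//B3LYP-D3(BJ)/def2-SVP in the gas phase.

I go through the guesses one by one. On the height of the climb, the blind forecast of 40.0 kcal/mol for the barrier in electronic energy above the minimum at the reactant end of the path at M06-2X/def2-TZVP//B3LYP-D3(BJ)/def2-SVP in the gas phase came out 6.2 kcal/mol too low. On the place of the saddle point, the blind forecast that the transition state would be central holds: this is a central transition state. On the carbon-carbon bond, the blind forecast of 1.95 Å for C5-C2 at the transition state came out 0.33 Å too long. On the carbon-oxygen bond that opens, the forecast of 2.05 Å for C7-O8 came out 0.04 Å too short, which counts as a hit.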